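In the labelled reaction `COC(=O)c1ccc(/[CH:6]=[CH:8]/[CH2:4][S:5][C:1]#[N:9])cc1>>COC(=O)c1ccc([C@H:6]([CH:8]=[CH2:4])[N:9]=[C:1]=[S:5])cc1`, C6 bears one hydrogen and a benzene ring, and that ring carries a methyl ester group para to C6. C8, the neighbour of C6, bears one hydrogen. C4 bears two hydrogens and is joined to S5, and S5 is joined to C1, the carbon of the cyano group, whose nitrogen is N9. The reactant `COC(=O)c1ccc(/[CH:6]=[CH:8]/[CH2:4][S:5][C:1]#[N:9])cc1` therefore has a methyl ester and a thiocyanate at opposite ends of its skeleton, and the double bond between C6 and C8 is drawn trans. The product is `C=C[C@H](N=C=S)c1ccc(C(=O)OC)cc1`. As drawn, from left to right, this step is a [3,3]-sigmatropic rearrangement of an allylic cyanate or thiocyanate to an isocyanate or isothiocyanate.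

The three allyl carbons are C6, C8 and C4. C6 is the end that bears the aromatic ring, and C4 is the methylene end that bears sulfur. In the reactant a chain of six atoms runs C6, C8, C4, S5, C1, N9, and the two atoms at its ends are the ones that become bonded. N9-C6 forms, joining the cyano nitrogen to the carbon that bears the aromatic ring. S5-C4 breaks, releasing the methylene carbon from sulfur. Along the carbon part of the chain, C8-C6 drops to a single bond and C4-C8 rises to a double bond, which turns C8 and C4 into a vinyl group on C6. Along the other part, C1-S5 rises to a double bond, and N9-C1 goes from a triple bond to a double bond, which gives the isothiocyanate group. At the saddle point the reacting atoms form a ring of six atoms.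

In the product, C6 bears four different groups: its hydrogen, the aromatic ring, the vinyl group and N9 of the isothiocyanate. It is a stereocentre, drawn with one configuration, and the reactant has no stereocentre. C4 keeps its two hydrogens, and C8 and C6 keep one hydrogen each. The methyl ester group and the benzene ring are drawn alike on both sides.

Energies are electronic, at B3LYP-D3(BJ)/def2-SVP in the gas phase, counted from the minimum at the reactant end of the path; how far a bond has come means the share made of its change in Wiberg bond order between the path's two ends. This step's barrier is 18.3 kcal/mol and its reaction energy -5.8 kcal/mol. At the saddle point N9-C6 measures 2.11 Å (bond order 0.32) and S5-C4 measures 2.81 Å (bond order 0.20). At the saddle point the two forming and breaking bonds have come 55% of their way on the mean; its class, 168 steps computed alike, has a median of 38%, with eight of ten from 34% to 47%: this step lies over the upper end of that span. Of these steps the half with a reaction energy of -29.7 kcal/mol or under has its saddle points at a median of 36%, the other half at 40%: in this class the bonds have come less far at the saddle points of the more downhill steps; this step is of the less downhill half. Beside two other classes computed alike, from the most downhill on, each with its median reaction energy and the median of how far the bonds have come at its saddle points: a gas-phase shift of a hydrogen from oxygen to silicon within the Lewis adduct of a silylene with a single water or alcohol molecule, the second half of the insertion into the O-H bond, 101 steps: -55.2 kcal/mol, 60%; this step's class, 168 steps: -29.7 kcal/mol, 38%; a [1,7]-sigmatropic hydrogen shift, 381 steps: -0.7 kcal/mol, 50%. Eight of ten or more of the steps of this step's class keep within 9 points of its median; allow for as much on a next step of the class; less far the more downhill that next step is. With the geometries unchanged, a better level, ωB97M-V/def2-TZVP, gives this step a barrier of 26.8 kcal/mol and a reaction energy of -0.2 kcal/mol. At ωB97M-V/def2-TZVP the median reaction energy for this step's class would be about -24 kcal/mol in place of -29.7 kcal/mol.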